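`[CH:1]#[N+:7][CH2-:2].C[C:4]#[C:3]c1cccc([N+](=O)[O-])c1>>C[C:4]1=[C:3](c2cccc([N+](=O)[O-])c2)[CH2:2][N:7]=[CH:1]1`

`C[C:1]#[N+:7][CH2-:2].C[C:4]#[C:3]c1cccc([N+](=O)[O-])c1>>C[C:1]1=[N:7][CH2:2][C:3](c2cccc([N+](=O)[O-])c2)=[C:4]1C`

The pair shown is made of two reactions of a single class: from left to right as drawn, a 1,3-dipolar cycloaddition of a nitrile ylide to an alkyne each time.

Both reactions have the same alkyne on the left-hand side: C3 carries a meta-nitrophenyl ring, C4 carries a methyl group, and C4-C3 is a triple bond. Beside it stands a nitrile ylide with the chain C1, N7, C2. In that chain, C1 is triple-bonded to N7, which bears a formal positive charge, and C2 is a methylene end with a formal negative charge. The right-hand side of each reaction is a single neutral molecule containing a five-membered ring with one nitrogen atom. Its ring atoms are, in sequence, C1, N7, C2, C3 and C4. In both reactions two bonds form, C1-C4 and C2-C3, each joining an end of the ylide to a carbon of the alkyne. C4-C3 drops to a double bond. The carbon-nitrogen triple bond at N7 is a double bond on the right-hand side, and the two formal charges are gone. The one group that differs sits on C1: the hydrogen member has a hydrogen atom there, and the methyl member has a methyl group. C1 is itself an atom whose bonds change, and the group is attached directly to it on each side. On the left-hand side it is the substituent at the ylide's carbon end; on the right-hand side it stands on the ring carbon bonded to N7 and C4.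

The same structures, optimised at B3LYP-D3(BJ)/def2-SVP, are used for both kinds of energy, and the harmonic frequencies come from that level; right-hand side less left-hand side, taken between the separate, relaxed molecules of the two sides: that is either member's reaction energy; a difference of 1.0 kcal/mol or less is too close to call; above that, the lower reaction energy is the more negative or less positive one; the reaction energies compared come from the single level B3LYP-D3(BJ)/def2-SVP, for the gas phase; a molecule's zero-point-corrected energy takes in, beside the electronic energy, the energy that its harmonic vibrations keep at absolute zero.

In electronic energy the reaction energy of the hydrogen member is -90.0 kcal/mol and that of the methyl member -91.3 kcal/mol: the methyl member is lower in reaction energy by 1.3 kcal/mol.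

The reaction energies in the zero-point-corrected energy are -83.8 kcal/mol (the hydrogen member) and -85.6 kcal/mol (the methyl member): a difference of 1.8 kcal/mol, and the methyl member lies lower.

On paper, the methyl member's reaction forwards and the hydrogen member's backwards add up to an exchange, whose energy is the methyl member's reaction energy less the hydrogen member's.

As the kind of energy changes, the hydrogen member's reaction energy shifts by +6.2 kcal/mol, the methyl member's by +5.7 kcal/mol; the difference between the two changes by 0.5 kcal/mol, from -1.3 kcal/mol to -1.8 kcal/mol.

The count for this class covers 175 pairs built from 187 reactions: the median shift of a reaction energy is 5.7 kcal/mol in size, the median change of a difference 0.1 kcal/mol; eight in ten differences change by 0.7 kcal/mol or less; a lower member is named in electronic energy in 99 pairs; in the zero-point-corrected energy that member stays lower in 93, gives way in none, and the call is too close in 6; this pair is part of that count.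

Given a further pair from this class, take the difference as it stands in electronic energy and use that value in the zero-point-corrected energy: eight pairs out of ten stay within 0.7 kcal/mol; the lower member stays the lower in 93 of 99 pairs that can be ranked; one reaction energy alone shifts by 5.7 kcal/mol in the median, at least double the 0.1 kcal/mol of a difference; what is measured is the change of the kind of energy, not the error of the harmonic treatment.

This pair's own difference changes by 0.5 kcal/mol between the two settings, within the rule's 0.7 kcal/mol; the ranking is the same both times: the methyl member lies lower in electronic energy and in the zero-point-corrected energy.

How often such an estimate holds was counted on some computed cases of the class; for further cases it may hold less often.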